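Two bonds have to be made in `[CH2:1]=[CH:4][CH:8]=[CH2:2].CS[C:9]1=[CH:7]C(=O)C=CC1=O>>CS[C@:9]12C(=O)C=CC(=O)[C@H:7]1[CH2:2][CH:8]=[CH:4][CH2:1]2`: C1-C9 and C2-C7. Along the path, C1-C4 drops to a single bond, C8-C2 drops to a single bond, C9-C7 drops to a single bond, and C4-C8 rises to a double bond. C9 carries the methylthio group and C7 a hydrogen, and both stand in the six-membered ring of the second reactant, which also holds two carbonyl groups. The step drawn here, read from left to right, is a Diels-Alder reaction. The transition state is exo, and its reacting atoms form a ring of six atoms.

What number is meant by the barrier of this step, once the kind of energy, the level of theory and the medium are open to choice? How far does each choice move it? And where does the step lead?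

Energies are given in electronic energy at ωB97M-V/def2-TZVP//B3LYP-D3(BJ)/def2-SVP in the gas phase and a barrier is counted from the separated molecules, unless something else is named. On that footing the calculation gives a barrier of 15.6 kcal/mol above the separated molecules, in electronic energy at ωB97M-V/def2-TZVP//B3LYP-D3(BJ)/def2-SVP in the gas phase.

Now the kind of energy, starting from this electronic value. The zero-point correction brings a barrier of 17.4 kcal/mol above the separated molecules, in electronic energy with zero-point energy at ωB97M-V/def2-TZVP//B3LYP-D3(BJ)/def2-SVP in the gas phase. The barrier, counted from the separated molecules, rises by 1.8 kcal/mol when electronic energy with zero-point energy takes the place of electronic energy at B3LYP-D3(BJ)/def2-SVP in the gas phase. The enthalpy of activation is the enthalpy of the transition state minus that of the separated reactants, each made up of electronic energy, zero-point energy, thermal energy and the pressure-volume term. For this saddle point the calculation finds a barrier of 16.5 kcal/mol above the separated molecules, in enthalpy at ωB97M-V/def2-TZVP//B3LYP-D3(BJ)/def2-SVP in the gas phase. The barrier, counted from the separated molecules, moves by 0.9 kcal/mol when enthalpy takes the place of electronic energy at B3LYP-D3(BJ)/def2-SVP in the gas phase: the two values count as about the same. Free energy in its harmonic form yields a barrier of 30.8 kcal/mol above the separated molecules, in free energy (harmonic, 1 atm) at ωB97M-V/def2-TZVP//B3LYP-D3(BJ)/def2-SVP in the gas phase. The barrier, counted from the separated molecules, rises by 15.2 kcal/mol when free energy (harmonic, 1 atm) takes the place of electronic energy at B3LYP-D3(BJ)/def2-SVP in the gas phase. The treatment of low modes after Grimme gives a barrier of 30.8 kcal/mol above the separated molecules, in free energy (low modes after Grimme, 1 atm) at ωB97M-V/def2-TZVP//B3LYP-D3(BJ)/def2-SVP in the gas phase. Then comes the standard state, where the harmonic treatment gives a barrier of 28.9 kcal/mol above the separated molecules, in free energy (harmonic, 1 M) at ωB97M-V/def2-TZVP//B3LYP-D3(BJ)/def2-SVP in the gas phase. The barrier, counted from the separated molecules, rises by 13.3 kcal/mol when free energy (harmonic, 1 M) takes the place of electronic energy at B3LYP-D3(BJ)/def2-SVP in the gas phase. The treatment after Grimme gives a barrier of 28.9 kcal/mol above the separated molecules, in free energy (low modes after Grimme, 1 M) at ωB97M-V/def2-TZVP//B3LYP-D3(BJ)/def2-SVP in the gas phase.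

What do other levels of theory give on the same structures? One set of structures, the saddle point and the minima on both sides as optimised at B3LYP-D3(BJ)/def2-SVP, gives a barrier in electronic energy above the separated molecules in the gas phase of 8.3 kcal/mol at B3LYP-D3(BJ)/def2-SVP, 5.5 kcal/mol at PBE0-D3(BJ)/def2-SVP, 8.7 kcal/mol at PBE0-D3(BJ)/def2-TZVP, 16.0 kcal/mol at ωB97X-D/def2-TZVP and 15.6 kcal/mol at ωB97M-V/def2-TZVP. Set against the level of the geometries, in electronic energy in the gas phase, the change from B3LYP-D3(BJ)/def2-SVP to PBE0-D3(BJ)/def2-SVP//B3LYP-D3(BJ)/def2-SVP lowers the barrier, counted from the separated molecules, by 2.8 kcal/mol. Set against that same reference, in electronic energy in the gas phase, the change from B3LYP-D3(BJ)/def2-SVP to PBE0-D3(BJ)/def2-TZVP//B3LYP-D3(BJ)/def2-SVP moves the barrier, counted from the separated molecules, by 0.4 kcal/mol: the two values count as about the same. In electronic energy in the gas phase, the change from B3LYP-D3(BJ)/def2-SVP to ωB97X-D/def2-TZVP//B3LYP-D3(BJ)/def2-SVP raises the barrier, counted from the separated molecules, by 7.7 kcal/mol.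

What does a surrounding continuum do? The barrier, counted from the separated molecules, moves by 0.3 kcal/mol on the way from the gas phase into a conductor-like polarizable continuum model of acetonitrile, at B3LYP-D3(BJ)/def2-SVP, in electronic energy: the two values count as about the same, and the barrier, counted from the separated molecules, moves by 0.2 kcal/mol on the way from the gas phase into the SMD (solvation model based on density) continuum model of acetonitrile, at B3LYP-D3(BJ)/def2-SVP, in electronic energy: the two values count as about the same. For the other solvent, the barrier, counted from the separated molecules, moves by 0.1 kcal/mol on the way from the gas phase into a conductor-like polarizable continuum model of toluene, at B3LYP-D3(BJ)/def2-SVP, in electronic energy: the two values count as about the same, and the barrier, counted from the separated molecules, moves by 0.5 kcal/mol on the way from the gas phase into the SMD (solvation model based on density) continuum model of toluene, at B3LYP-D3(BJ)/def2-SVP, in electronic energy: the two values count as about the same.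

The step has a -36.7 kcal/mol reaction energy between the minima at the two ends of the path, in electronic energy at B3LYP-D3(BJ)/def2-SVP in the gas phase. It also has a -41.7 kcal/mol reaction energy between the minima at the two ends of the path, in electronic energy at ωB97M-V/def2-TZVP//B3LYP-D3(BJ)/def2-SVP in the gas phase.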